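`CC(C)/[CH:5]=[S+:9]/[O-:8].COC(=O)CC[C:4]#[CH:2]>>COC(=O)CC[C:4]1=[CH:2][O:8][S:9][C@@H:5]1C(C)C`

`CC(C)/[CH:5]=[S+:9]/[O-:8].c1coc(C[C:4]#[CH:2])n1>>CC(C)[C@H:5]1[S:9][O:8][CH:2]=[C:4]1Cc1ncco1`

Each of the two reactions drawn here, read from left to right, is a 1,3-dipolar cycloaddition of a sulfine (a thiocarbonyl oxide) to an alkyne.

One thing differs between the two drawings: the group on the methylene bonded to C4 of the alkyne. In the (methoxycarbonyl)methyl member, that methylene carries a second methylene, which ends in a methyl ester. In the oxazol-2-yl member, it carries an oxazole ring, a five-membered ring of three carbons, one oxygen and one nitrogen, attached through the carbon between oxygen and nitrogen. The changed group therefore sits one atom away from C4, on an atom that makes and breaks no bond. The sulfine is common to both members: C5 bears an isopropyl group and a hydrogen and is double-bonded to S9, which carries the positive charge and is bonded to O8, which carries the negative charge. Each alkyne is terminal, with a hydrogen on C2. Two bonds form: C5-C4 and O8-C2. C5-S9 drops to a single bond and C4-C2 drops to a double bond, while no bond breaks outright. Each product is a neutral five-membered ring running C5, S9, O8, C2, C4, with the isopropyl group on C5 and the methylene side chain on C4.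

The level B3LYP-D3(BJ)/def2-SVP and the gas phase apply to every barrier here; no lower barrier is named where the two lie within 1.0 kcal/mol; the two barriers have the same kind of zero: the separated molecules; both kinds of energy are computed on one set of geometries, optimised at B3LYP-D3(BJ)/def2-SVP, with the harmonic frequencies from there; the free energies are for 298.15 K, each molecule taken as an ideal gas at 1 atm; from two separated molecules a barrier in free energy also counts the free motion that is lost when the two move as one at the saddle point, which the electronic energy leaves out.

For the (methoxycarbonyl)methyl member the barrier in electronic energy is 12.2 kcal/mol, for the oxazol-2-yl member it is 9.7 kcal/mol: the two lie 2.5 kcal/mol apart, and the oxazol-2-yl member has the lower barrier.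

The (methoxycarbonyl)methyl member comes to a barrier of 26.4 kcal/mol in free energy, the oxazol-2-yl member to one of 24.8 kcal/mol; between the two lies a gap of 1.6 kcal/mol, the oxazol-2-yl member being the lower.

Going from electronic energy to free energy, the barrier of the (methoxycarbonyl)methyl member moves by +14.2 kcal/mol, that of the oxazol-2-yl member by +15.1 kcal/mol; with its sign, as the oxazol-2-yl member's barrier less the (methoxycarbonyl)methyl member's, the gap reads -2.5 kcal/mol and then -1.6 kcal/mol: a move of 0.9 kcal/mol.

Across 562 counted pairs of 457 reactions in this class, a single barrier moves by a median of 13.5 kcal/mol, the gap of a pair by a median of 0.4 kcal/mol, signs left aside; eight of ten gaps stay within 0.7 kcal/mol; 276 of the pairs have a gap that is called in electronic energy: in free energy the order is kept in 221 of these, turned round in none and too close to call in 55; this pair is one of those counted.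

As for a further pair of this class, the estimate of the gap in free energy is the gap in electronic energy, to within 0.7 kcal/mol in eight cases of ten; a single barrier is another matter: its median move, 13.5 kcal/mol, is at least twice the gap's, 0.4 kcal/mol; the 0.7 kcal/mol comes from the spread of the gaps' moves and says nothing of the error of the harmonic treatment.

This pair's gap moves by 0.9 kcal/mol, beyond the allowance of 0.7 kcal/mol; the order of the two holds, with the oxazol-2-yl member the lower in electronic energy as in free energy.

How often such an estimate holds was counted on some computed cases of the class; for further cases it may hold less often.

Oxidised sulfur needs a larger basis than def2-SVP. On the same geometries the more reliable ωB97M-V/def2-TZVP gives electronic barriers of 23.0 kcal/mol for the (methoxycarbonyl)methyl member and 21.0 kcal/mol for the oxazol-2-yl member.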